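The forecaster thought first of which ends of the two molecules would meet in `C[CH:2]=[N+:8]=[N-:4].CCO[C:1](C)=[CH2:3]>>CCO[C@:1]1(C)[N:4]=[N:8][C@H:2](C)[CH2:3]1`. As drawn, from left to right, this step is a 1,3-dipolar cycloaddition of a diazo compound to an alkene. Partner A is `C[CH:2]=[N+:8]=[N-:4]`, which bears C2, N4 and N8, and partner B is `[CH2:3]=[C:1](C)OCC`, which bears C1 and C3.

The drawing fixes the connections. In partner A the atoms C2, N8 and N4 form a chain, with the formal positive charge on the central N8 and the formal negative charge on the terminal N4, and C2 also bears a methyl group. In partner B the double bond joins the methylene end C3 to C1, and C1 also bears an ethoxy group and a methyl group. The new bonds are C2-C3 and N4-C1, so a five-membered ring closes through C1, N4, N8, C2 and C3. In the drawn product C2-N8 and C3-C1 have each dropped to a single bond, and both C1 and C2 are marked as stereocentres.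

To the forecaster, the ethoxy group made partner B an electron-rich alkene. The forecaster reasoned that this group would push density onto C3 and make C3 the nucleophilic end. It reasoned that partner A would act as a nucleophilic dipole. The forecaster assumed that C2 would carry the larger coefficient in the highest filled orbital. The forecaster thought that N4 would be the more electrophilic end. The forecaster expected N4-C1 to lag because of the oxygen and the full substitution at C1. Partner B was thought to be a poor match for a nucleophilic dipole. The forecaster reasoned that this mismatch and the double substitution at C1 would raise the barrier somewhat. It expected a free-energy barrier that included the entropy cost of bringing two molecules together. The forecaster reasoned that both forming bonds would remain well beyond their final lengths at the saddle point. It concluded that the transition state would be early overall.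

The geometry comes first. The optimised structure has a C2-C3 distance of 2.22 Å at the transition state. The forecast of 2.20 Å for C2-C3 came out 0.02 Å too short, which counts as a hit. The second forming bond, in the calculation, comes with an N4-C1 distance of 2.40 Å. The forecast of 2.55 Å for N4-C1 came out 0.15 Å too long, which counts as a hit. For comparison, the product ring has a C2-C3 distance of 1.53 Å at the product end of the path and an N4-C1 distance of 1.51 Å.

How far have the bonds come? By bond order is meant the Wiberg bond order in the IAO basis, by charge the IAO charge, at B3LYP-D3(BJ)/def2-SVP. The two forming bonds appear as C2-C3 with a bond order of 0.35 at the transition state and N4-C1 with a bond order of 0.24. The bonds already present in the partners stand as C2-N8 with a bond order of 1.29, C3-C1 with a bond order of 1.53 and N8-N4 with a bond order of 2.23. C2-C3 has covered 35% of the way to its product bond order, and N4-C1 has covered 26% of the way to its product bond order. On average the two forming bonds stand at 30% of their change in bond order. The blind forecast that the transition state would be early holds: this is an early transition state. Between the two ends, the path runs in one stage.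

The energetics can now be taken up. What follows is free energy (low modes after Grimme, 1 M) at ωB97M-V/def2-TZVP on geometries from B3LYP-D3(BJ)/def2-SVP in the gas phase, with each barrier counted from the separated molecules, wherever nothing else is named. The frontier orbitals of partner A lie with the HOMO of partner A at -5.7 eV at B3LYP-D3(BJ)/def2-SVP and the LUMO of partner A at -1.2 eV at B3LYP-D3(BJ)/def2-SVP. Those of partner B lie with the HOMO of partner B at -6.0 eV at B3LYP-D3(BJ)/def2-SVP and the LUMO of partner B at 0.8 eV at B3LYP-D3(BJ)/def2-SVP. Pairing the orbitals across the two molecules, the gap from the HOMO of partner B to the LUMO of partner A at B3LYP-D3(BJ)/def2-SVP, 4.8 eV, is smaller than the gap from the HOMO of partner A to the LUMO of partner B at B3LYP-D3(BJ)/def2-SVP, 6.5 eV.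

What does it cost to bend both molecules into the shape of the saddle point, and what comes back from their contact? The 18.8 kcal/mol of electronic energy to distort partner A, the 11.6 kcal/mol of electronic energy to distort partner B and the electronic interaction energy of -14.1 kcal/mol between them add up to the barrier of 16.3 kcal/mol in electronic energy above the separated molecules at B3LYP-D3(BJ)/def2-SVP in the gas phase.

How far does a surrounding medium move that barrier? At B3LYP-D3(BJ)/def2-SVP, in electronic energy, the SMD (solvation model based on density) continuum model of toluene in place of the gas phase moves the barrier, counted from the separated molecules, by 0.0 kcal/mol: the two values count as about the same. For the second medium, at B3LYP-D3(BJ)/def2-SVP, in electronic energy, the SMD (solvation model based on density) continuum model of acetonitrile in place of the gas phase moves the barrier, counted from the separated molecules, by 0.2 kcal/mol: the two values count as about the same.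

The step as a whole has a reaction energy that comes to -22.2 kcal/mol between the separate, relaxed molecules of the two sides, in free energy (low modes after Grimme, 1 M) at ωB97M-V/def2-TZVP//B3LYP-D3(BJ)/def2-SVP in the gas phase.

There remains the height of the free-energy barrier across the functionals. With the saddle point and the minima on both sides kept as optimised at B3LYP-D3(BJ)/def2-SVP, the barrier in free energy (low modes after Grimme, 1 M) above the separated molecules in the gas phase comes to 28.8 kcal/mol at B3LYP-D3(BJ)/def2-SVP, 31.4 kcal/mol at B3LYP-D3(BJ)/def2-TZVP, 30.9 kcal/mol at M06-2X/6-31G(d), 30.8 kcal/mol at PBE0-D3(BJ)/def2-TZVP and 33.1 kcal/mol at ωB97M-V/def2-TZVP. The blind forecast of 24.0 kcal/mol for the barrier in free energy (low modes after Grimme, 1 M) above the separated molecules at ωB97M-V/def2-TZVP//B3LYP-D3(BJ)/def2-SVP in the gas phase came out 9.1 kcal/mol too low.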